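How does this step run, from the two molecules on the left to the one on the right, and what should I look at along the way?

Let us begin with the drawing, and read it slowly: `C[C:4][N:8](C)C.CC[SiH3:5]>>CC[SiH2:5][C@@H:4](C)[N:8](C)C`. On the left stand two molecules. In `C[C:4][N:8](C)C` the reacting atom is C4, which carries a methyl group and the nitrogen N8, and N8 in turn carries two methyl groups. C4 has no hydrogen on it as drawn. In `CC[SiH3:5]` the reacting atom is Si5, which carries an ethyl group and three hydrogens, and one of those three is H5. On the right, in `CC[SiH2:5][C@@H:4](C)[N:8](C)C`, C4 holds four groups: the methyl group, N8, Si5 and the former H5. Si5 keeps its ethyl group and its other two hydrogens.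

As drawn, from left to right, this step is an insertion of a singlet carbene into the Si-H bond of a hydrosilane.

Comparing the two sides gives the list of changes. C4-Si5 forms. C4-H5 forms. Si5-H5 breaks. So H5 leaves Si5 and ends up on C4, and C4 ends up bonded to Si5 as well. That leaves three bonds to follow, all of them around the same three atoms, C4, Si5 and H5.

We need two conventions for the walk along the path. What follows is electronic energy at B3LYP-D3(BJ)/def2-SVP in the gas phase, with each barrier counted from the complex of the two partners, wherever nothing else is named. By bond order is meant the Wiberg bond order in the IAO basis.

Now take the two bonds to H5 and put C4-Si5 beside them: at 24% of the stretch of the path in which the bonds change, the electronic energy at B3LYP-D3(BJ)/def2-SVP in the gas phase is 1.8 kcal/mol above the complex of the two partners, with C4-Si5 at 2.44 Å (bond order 0.30), C4-H5 at 2.32 Å (0.06), Si5-H5 at 1.51 Å (0.87).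

Where does the transition state lie? Early or late is judged here by the bond orders: on average the three forming and breaking bonds have come 45% of their way at the transition state (early under 40%, late over 60%), which makes it central; the place on the way, in per cent of the stretch, is a second measure. 77% of the stretch of the path in which the bonds change lies before the transition state.

How high is the barrier? The calculation gives a barrier of 5.0 kcal/mol in electronic energy above the complex of the two partners at B3LYP-D3(BJ)/def2-SVP in the gas phase, and beside it stands a barrier of 5.4 kcal/mol in electronic energy above the complex of the two partners at ωB97M-V/def2-TZVP//B3LYP-D3(BJ)/def2-SVP in the gas phase.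

Next look again at Si5, at C4 and at H5, the three atoms that share the changes: at 75% of the stretch of the path in which the bonds change, the electronic energy at B3LYP-D3(BJ)/def2-SVP in the gas phase is 5.0 kcal/mol above the complex of the two partners, with C4-Si5 at 2.03 Å (bond order 0.62), C4-H5 at 1.90 Å (0.24), Si5-H5 at 1.62 Å (0.59).

The point at 75% of that stretch is not the path's end: its energy stands 52.3 kcal/mol above the minimum at the product end of the path. The step comes with a reaction energy that comes to -47.3 kcal/mol in electronic energy between the minima at the two ends of the path at B3LYP-D3(BJ)/def2-SVP in the gas phase.

Do the bonds change together or one after the other? Along the path C4-Si5 changes before C4-H5, and along the path C4-Si5 changes before Si5-H5. Along the path Si5-H5 and C4-H5 change together. The path has a single stage.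

And at the transition state, how do the bonds stand against one another? At the transition state, C4-H5 is less advanced than C4-Si5, and C4-Si5 is further along than Si5-H5 at the transition state.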